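`CC(=O)c1ccc([C:5](=[O:9])[N:8](C)[SiH3:6])cc1`

A six-membered carbon ring carries two groups in para positions: an acetyl group and an amide carbonyl whose carbon is C5. C5 holds the oxygen O9 by a double bond and the nitrogen N8 by a single bond, and N8 carries a methyl group and a silyl group whose silicon is Si6. The reaction as drawn is `CC(=O)c1ccc([C:5](=[O:9])[N:8](C)[SiH3:6])cc1>>CC(=O)c1ccc(/[C:5]([O:9][SiH3:6])=[N:8]\C)cc1`. Going through the two sides atom by atom, the ring, the acetyl group and the methyl group on N8 stand unchanged. What differs is the place of the silyl group: on the left it is bonded to nitrogen, on the right to oxygen. In the reactant Si6, N8, C5 and O9 form a chain, with silicon at one end and the carbonyl oxygen at the other, so the silyl group passes from one end of that chain to the other while C5 stays in the middle. Which oxygen takes the silicon? The drawn product gives O9, on the carbon next to N8, and the acetyl oxygen at the opposite end of the ring stays as it was. The bonds around C5 change with this shift. The carbon-nitrogen link, single in the reactant, is double in the product, and the carbon-oxygen link, double in the reactant, is single in the product, so the amide has become a silyl imidate. The question for the calculation is how high the saddle point between these two structures lies.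

Each number in a solvent rests on single points at the gas-phase geometries, in electronic energy at B3LYP-D3(BJ)/def2-SVP, and is set against the gas phase; the barrier is counted from the minimum at the reactant end of the path; up to 0.5 kcal/mol counts as about the same. The calculation assigns the shift of the silyl group from N8 to O9 a barrier of 12.0 kcal/mol in the gas phase. The saddle point connects the structure with Si6 on N8 to the structure with Si6 on O9. For acetonitrile, the conductor-like model raises the barrier by 0.5 kcal/mol; SMD lowers it by 0.1 kcal/mol: both count as about the same as in the gas phase. For toluene, the conductor-like model raises the barrier by 0.2 kcal/mol; SMD leaves it unchanged to the tenth of a kcal/mol: both count as about the same as in the gas phase. In the conductor-like model the barrier comes out about the same in acetonitrile and in toluene: 0.3 kcal/mol apart. By charge is meant the IAO charge. The labelled atoms are the silicon Si6 of the silyl group, the amide nitrogen N8, the carbonyl carbon C5 and its oxygen O9: Si6-O9 forms, Si6-N8 breaks, N8-C5 rises to a double bond and C5-O9 drops to a single bond. At the transition state the labelled atoms bear about as much charge, signs aside, as at the reactant end of the path. Of every 100 steps computed alike whose labelled atoms bear about as much charge, signs aside, at the transition state, acetonitrile in the conductor-like model lowers the barrier in 46, leaves it about the same in 36 and raises it in 18: this step is one of the 36 with about the same barrier; in SMD acetonitrile leaves this step's barrier about the same.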